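The five-membered ring of `COC(=O)[C:6]1=[C:4](C)[C:3](=[O:9])[C:5](=[O:8])[O:2]1` holds the ring oxygen O2, the carbons C3 and C5, which each carry a carbonyl oxygen, and the double bond between C4 and C6. A methyl group sits on C4 and an ester group on C6, the carbon bonded to O2. C5 stands between O2 and C3, and its carbonyl oxygen is O8; the carbonyl oxygen on C3 is O9. The step as drawn is `COC(=O)[C:6]1=[C:4](C)[C:3](=[O:9])[C:5](=[O:8])[O:2]1>>COC(=O)[C:6]([C:4](C)=[C:3]=[O:9])=[O:2].[C-:5]#[O+:8]`. As drawn, from left to right, this step is a loss of carbon monoxide from a furan-2,3-dione to an alpha-oxoketene. Two ring bonds break, O2-C5 and C5-C3, and C5 leaves with O8 as `[C-]#[O+]`. The four remaining ring atoms open into the chain of `COC(=O)[C:6](=[O:2])[C:4](C)=[C:3]=[O:9]`. Here O2-C6 rises to a double bond and becomes the carbonyl of a new ketone at C6. C4-C6 drops to a single bond. C3-C4 rises to a double bond, and C3 becomes the central carbon of the ketene, bonded to C4 and O9.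

The forecaster pictured both ring bonds breaking in one concerted motion. It reasoned that these bonds were polar and reasonably strong, though it was mistaken about the polarity of C5-C3, which joins two carbonyl carbons and is nearly nonpolar. It expected the new pi bonds to form only partly at the transition state, and that would set the height of the barrier. For the reaction energy, the forecaster reasoned that two sigma bonds would be traded for a cumulated pi system and the very strong triple bond of carbon monoxide. On electronic energy alone that exchange should be uphill. The forecaster argued that entropy would drive the step.

The first number needed is the height of the saddle point. The level is ωB97M-V/def2-TZVP//B3LYP-D3(BJ)/def2-SVP in the gas phase and the energies are given in electronic energy, unless something else is named; a barrier is counted from the reactant at its lowest located minimum. For this saddle point the calculation gives a barrier in electronic energy above the reactant at its lowest located minimum at ωB97M-V/def2-TZVP//B3LYP-D3(BJ)/def2-SVP in the gas phase that comes to 32.2 kcal/mol. The blind forecast of 32.0 kcal/mol for the barrier in electronic energy above the reactant at its lowest located minimum at ωB97M-V/def2-TZVP//B3LYP-D3(BJ)/def2-SVP in the gas phase lies 0.2 kcal/mol under the calculated value and counts as a hit.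

The same saddle point carries other numbers beside this one. With the saddle point and the minima on both sides kept as optimised at B3LYP-D3(BJ)/def2-SVP, the barrier in electronic energy above the reactant at its lowest located minimum in the gas phase comes to 33.0 kcal/mol at B3LYP-D3(BJ)/def2-SVP, 31.3 kcal/mol at B3LYP-D3(BJ)/6-31G(d), 28.8 kcal/mol at B3LYP-D3(BJ)/def2-TZVP, 39.8 kcal/mol at PBE0-D3(BJ)/def2-SVP and 32.2 kcal/mol at ωB97M-V/def2-TZVP. The shifts come one at a time. In electronic energy in the gas phase, the change from B3LYP-D3(BJ)/def2-SVP to B3LYP-D3(BJ)/6-31G(d)//B3LYP-D3(BJ)/def2-SVP lowers the barrier, counted from the reactant at its lowest located minimum, by 1.7 kcal/mol. Next, in electronic energy in the gas phase, the change from B3LYP-D3(BJ)/def2-SVP to B3LYP-D3(BJ)/def2-TZVP//B3LYP-D3(BJ)/def2-SVP lowers the barrier, counted from the reactant at its lowest located minimum, by 4.2 kcal/mol. Finally, in electronic energy in the gas phase, the change from B3LYP-D3(BJ)/def2-SVP to PBE0-D3(BJ)/def2-SVP//B3LYP-D3(BJ)/def2-SVP raises the barrier, counted from the reactant at its lowest located minimum, by 6.8 kcal/mol.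

The continuum treatments of the medium come at the end. Going from the gas phase to a conductor-like polarizable continuum model of toluene at B3LYP-D3(BJ)/def2-SVP, in electronic energy, raises the barrier, counted from the reactant at its lowest located minimum, by 1.3 kcal/mol. With the second model of the same solvent, going from the gas phase to the SMD (solvation model based on density) continuum model of toluene at B3LYP-D3(BJ)/def2-SVP, in electronic energy, raises the barrier, counted from the reactant at its lowest located minimum, by 2.4 kcal/mol. For acetonitrile, going from the gas phase to a conductor-like polarizable continuum model of acetonitrile at B3LYP-D3(BJ)/def2-SVP, in electronic energy, raises the barrier, counted from the reactant at its lowest located minimum, by 2.4 kcal/mol. The second model of acetonitrile adds one further entry: going from the gas phase to the SMD (solvation model based on density) continuum model of acetonitrile at B3LYP-D3(BJ)/def2-SVP, in electronic energy, raises the barrier, counted from the reactant at its lowest located minimum, by 3.7 kcal/mol.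

What remains is where the step leads. The step ends with a reaction energy of 15.6 kcal/mol in electronic energy between the minima at the two ends of the path at ωB97M-V/def2-TZVP//B3LYP-D3(BJ)/def2-SVP in the gas phase. The same path shows a reaction energy of 22.3 kcal/mol in electronic energy between the minima at the two ends of the path at B3LYP-D3(BJ)/def2-SVP in the gas phase. The calculation also gives a reaction energy of 11.8 kcal/mol in electronic energy between the separate, relaxed molecules of the two sides at ωB97M-V/def2-TZVP//B3LYP-D3(BJ)/def2-SVP in the gas phase. The blind forecast of 8.0 kcal/mol for the reaction energy in electronic energy between the separate, relaxed molecules of the two sides at ωB97M-V/def2-TZVP//B3LYP-D3(BJ)/def2-SVP in the gas phase lies 3.8 kcal/mol under the calculated value.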